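The bonds to be made and those to be broken are read off the labelled reaction: `C[CH:6]=[N+:3]=[N-:9].CC(=O)[C:7]#[CH:2]>>CC(=O)[C:7]1=[CH:2][N:9]=[N:3][C@H:6]1C`. The step drawn here, read from left to right, is a 1,3-dipolar cycloaddition of a diazo compound to an alkyne. On the left stands the diazo compound, a chain of C6, N3 and N9 with a positive formal charge on N3 and a negative one on N9; C6 bears a methyl group and one hydrogen. Its partner is a terminal alkyne, in which C2 bears hydrogen and C7 bears an acetyl group. On the right stands one neutral molecule with a five-membered ring of C7, C2, N9, N3 and C6. New on the product side are the bonds C6-C7 and N9-C2. No bond is gone outright. C6-N3 drops to a single bond, and C7-C2, a triple bond on the left, is a double bond on the right. C6, with its methyl group and hydrogen, is a stereocentre as drawn. The geometries come from B3LYP-D3(BJ)/def2-SVP and stay the same at both levels; each reaction energy is taken between the separate, relaxed molecules of the two sides; the comparison is of electronic energies in the gas phase. This step's reaction energy is -54.3 kcal/mol at B3LYP/def2-SVP and -60.7 kcal/mol at B3LYP-D3(BJ)/def2-SVP; that is a shift of -6.4 kcal/mol. For this class (479 counted steps), the median shift is -7.3 kcal/mol, with eight of ten between -9.5 kcal/mol and -5.5 kcal/mol; among those counted, this step lies inside that span. Given a further step of the class, its reaction energy at B3LYP/def2-SVP less 7.3 kcal/mol stands for the one at B3LYP-D3(BJ)/def2-SVP, usually to within 2.2 kcal/mol, as far as that span reaches from the median; it is the shift's spread that the margin measures: how near either level comes to the true value is another matter. Applied to this step, the rule turns -54.3 kcal/mol into -61.6 kcal/mol (less 7.3 kcal/mol), against -60.7 kcal/mol at B3LYP-D3(BJ)/def2-SVP; the difference, 0.9 kcal/mol, is inside the margin.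

How often such an estimate holds was counted on some computed cases of the class; for further cases it may hold less often.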